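`C[C:8](C)=[N+:9](CC#N)[B-:3](F)(F)[CH2:7][CH:6]=[CH2:1]`

Six atoms make up the ring in which the bonds change: C1, C6, C7, B3, N9 and C8. The step as drawn is `C[C:8](C)=[N+:9](CC#N)[B-:3](F)(F)[CH2:7][CH:6]=[CH2:1]>>C[C:8](C)([CH2:1][CH:6]=[CH2:7])[N:9](CC#N)[B:3](F)F`. As drawn, from left to right, this step is a transfer of the allyl group from boron to the imine carbon within the adduct of an allylborane with an imine, over a ring of six, giving an aminoborane.

Start with the left side. Boron carries two fluorines and the allyl chain, which is attached through C7 and has its double bond between C6 and C1. Boron also binds N9, which holds the cyanomethyl group and a double bond to C8, and C8 carries two methyl groups. The drawing puts a formal minus on B3 and a formal plus on N9, and the product on the right has no formal charges.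

To get from left to right, C1-C8 forms and C7-B3 breaks. Around the ring, C1-C6 drops to a single bond, C6-C7 rises to a double bond, and N9-C8 drops to a single bond. That leaves the practical questions. How long are the two key bonds at the saddle point? How far has each one changed there? Does C8 take on electrons as C1 reaches it? How high is the climb, and where does the step end?

The saddle point, which has a single imaginary frequency of 455i cm-1, shows C1-C8 at 2.10 Å and C7-B3 at 1.89 Å at the transition state. For scale, the ends of the path offer C1-C8 measuring 1.56 Å at the product end of the path and C7-B3 measuring 1.62 Å at the reactant end of the path. What shape does the ring take at the saddle point? The six atoms lie roughly as in the boat form of cyclohexane, not as in its chair form.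

By bond order is meant the Wiberg bond order in the IAO basis, by charge the IAO charge, at B3LYP-D3(BJ)/def2-SVP. C1-C8 stands at 47% of its change in bond order at the transition state, and C7-B3 stands at 40% of its change in bond order. Where between reactant and product does this structure lie? The transition state is central, and the two forming and breaking bonds have made 44% of their change in bond order on average at the transition state. Along the path the bonds change in one stage.

What about the other bonds of the ring? The allyl chain has a C6-C7 bond order of 1.38 at the transition state and a C1-C6 bond order of 1.41. On the nitrogen side, the same structure has an N9-C8 bond order of 1.29 and a B3-N9 bond order of 0.88.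

On the electrons at the imine carbon, the calculation has C8 with a charge of 0.27 e at the reactant end of the path and C8 with a charge of 0.20 e at the transition state.

Now for the energies. What follows is free energy (harmonic, 1 M) at ωB97M-V/def2-TZVP on geometries from B3LYP-D3(BJ)/def2-SVP in the gas phase, with each barrier counted from the minimum at the reactant end of the path, wherever nothing else is named. The climb comes out as a 22.3 kcal/mol barrier at ωB97M-V/def2-TZVP//B3LYP-D3(BJ)/def2-SVP in the gas phase, in free energy (harmonic, 1 M), above the minimum at the reactant end of the path. The step ends with a reaction energy of -14.6 kcal/mol at ωB97M-V/def2-TZVP//B3LYP-D3(BJ)/def2-SVP in the gas phase, in free energy (harmonic, 1 M), between the minima at the two ends of the path.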